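`FC(F)(F)c1ccc(/[CH:5]=[CH:8]/[CH2:7][SiH3:6])cc1>>FC(F)(F)c1ccc([C@@H:5]([CH:8]=[CH2:7])[SiH3:6])cc1`

`COC(OC)/[CH:5]=[CH:8]/[CH2:7][SiH3:6]>>COC(OC)[C@H:5]([CH:8]=[CH2:7])[SiH3:6]`

The two reactions drawn here belong to one class: read from left to right, each is a 1,3-silyl shift of an allylsilane.

The one change between the two structures is the group on C5. In the 4-(trifluoromethyl)phenyl member, C5 carries a benzene ring, bonded through one ring carbon, with a trifluoromethyl group on the ring carbon para to that one. In the dimethoxymethyl member, C5 carries a single carbon bearing one hydrogen and two methoxy groups. The rest is drawn alike. Each reactant has a three-carbon chain, C5, C8 and C7, with a double bond between C5 and C8 and a silyl group on the methylene carbon C7: that's silicon Si6 with its three hydrogens. In both members, Si6-C5 forms and Si6-C7 breaks. C7-C8 rises to a double bond, and C8-C5 drops to a single bond. Note where the varied group stands: directly on C5, an atom that gains a bond to silicon. In each product, C5 has four different partners: hydrogen, Si6, the varied group and C8. C8 and C7 make up a terminal vinyl group, with C7 as its methylene end. Each product is again an allylsilane.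

The energies in both media rest on the geometries optimised in the gas phase; a gap is called only where it is larger than 1.0 kcal/mol; the two barriers have the same kind of zero: the reactant at its lowest located minimum; all barriers here are electronic energies from one level, B3LYP-D3(BJ)/def2-SVP.

In the gas phase the barrier is 47.5 kcal/mol for the 4-(trifluoromethyl)phenyl member and 48.6 kcal/mol for the dimethoxymethyl member: the two lie 1.1 kcal/mol apart, and the 4-(trifluoromethyl)phenyl member has the lower barrier.

The 4-(trifluoromethyl)phenyl member comes to a barrier of 46.9 kcal/mol in a conductor-like polarizable continuum model of toluene, the dimethoxymethyl member to one of 48.7 kcal/mol, a gap of 1.8 kcal/mol with the 4-(trifluoromethyl)phenyl member as the lower.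

Going from the gas phase to the conductor-like model of toluene, the barrier of the 4-(trifluoromethyl)phenyl member moves by -0.6 kcal/mol, that of the dimethoxymethyl member by +0.1 kcal/mol; taken as the dimethoxymethyl member's barrier less the 4-(trifluoromethyl)phenyl member's, the gap is +1.1 kcal/mol in the gas phase and +1.8 kcal/mol in the conductor-like model of toluene, a move of 0.7 kcal/mol.

Taking the counted pairs of the class together, 245 pairs of 186 reactions, a gap moves by 0.2 kcal/mol in the median where a barrier moves by 0.6 kcal/mol (sizes alone), and by 0.5 kcal/mol or less in eight pairs of ten; of the 158 pairs whose gap is called in the gas phase, the order in the conductor-like model of toluene is the same in 154, the reverse in none and too close to call in 4; this pair is among those counted.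

With a further pair of the class in view, carry the gap over from the gas phase to the conductor-like model of toluene unchanged and allow 0.5 kcal/mol, which covers eight cases of ten; the barriers themselves move at least twice as far: 0.6 kcal/mol in the median against 0.2 kcal/mol; how true the continuum model is lies outside these numbers.

With 0.7 kcal/mol, the move of this pair's gap lies beyond the allowance of 0.5 kcal/mol; the 4-(trifluoromethyl)phenyl member has the lower barrier in the gas phase and in the conductor-like model of toluene alike: the order holds.

How often such an estimate holds was counted on some computed cases of the class; for further cases it may hold less often.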